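At the reactant end of the path, before any bond has started to change, an alkene and a peracid lie side by side, and the whole change reads `C[C:9](C#N)=[CH2:3].FC(F)(F)[C:6](=[O:7])[O:2][OH:5]>>C[C@@:9]1(C#N)[CH2:3][O:5]1.FC(F)(F)[C:6]([OH:7])=[O:2]`. The step drawn here, read from left to right, is an epoxidation of an alkene by a peracid (the Prilezhaev reaction).

The alkene carries its double bond between C9 and C3. C3 is a methylene end, with two hydrogens and no other group. C9 bears a methyl group and a cyano group and has no hydrogen of its own. The peracid is a chain of atoms. C6 bears a trifluoromethyl group, a doubly bonded O7 and a singly bonded O2. O2 is joined to O5, and O5 carries H5. The peroxide link O5-O2 thus stands between the carbonyl carbon C6 and the hydroxyl end of the molecule. At this end of the path O7 carries no hydrogen, and O5 is bonded to no carbon.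

Now the step, atom by atom. O5 is the atom that changes partners: it leaves the peracid and goes over to the alkene. C3-O5 forms and C9-O5 forms, and with these two new bonds C3-C9 drops to a single bond. O5-O2 breaks, and O5-H5 breaks as well. H5 passes to O7, where H5-O7 forms. In the remaining atoms of the peracid, O2-C6 rises to a double bond, and C6-O7 drops to a single bond. Three bonds form and two break, all in the same step, and no atom other than these seven takes part in the change of bonding.

The two products can be read off the right-hand side. The first is an epoxide, with a ring of three atoms: C3, C9 and O5. C3 keeps its two hydrogens. C9 keeps its methyl group and its cyano group, and with C3 and O5 it now holds four different neighbours. The second product is trifluoroacetic acid, in which C6 keeps its trifluoromethyl group and is doubly bonded to O2 and singly bonded to O7, and O7 carries the former H5.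

A bond's progress is the share made of its change in Wiberg bond order from end to end of the path; the energies, electronic, in the gas phase, at B3LYP-D3(BJ)/def2-SVP, count from the complex of the two partners. 19.3 kcal/mol is the barrier, -54.0 kcal/mol the reaction energy. The saddle point has C3-O5 at 1.93 Å (bond order 0.39), C9-O5 at 2.25 Å (bond order 0.21), H5-O7 at 1.71 Å (bond order 0.12), O5-H5 at 1.01 Å (bond order 0.73) and O5-O2 at 1.82 Å (bond order 0.52). There the several forming and breaking bonds have come 26% of their way on the mean; in its class, 120 steps computed alike, the median is 28% and eight of ten lie between 23% and 32%: this step lies inside that span. Halved at the median of their reaction energies, -52.6 kcal/mol, these steps show a median of 27% at the saddle points of the more downhill half and of 29% in the other half: in this class the bonds have come less far at the saddle points of the more downhill steps; this step is of the more downhill half. The 87 classes computed alike, cut in three by their median reaction energies: in the most downhill third (-107.9 kcal/mol to -31.5 kcal/mol) the classes' saddle points lie at a median of 27%, in the middle third at 39%, in the third at the uphill end (-9.5 kcal/mol to +39.7 kcal/mol) at 51%; this step's class, at -52.6 kcal/mol, is of the first third; for related steps textbooks know this direction, the more downhill the earlier the saddle point, as the Hammond postulate. Eight of ten or more of the steps of this step's class keep within 5 points of its median; allow for as much on a next step of the class; less far the more downhill that next step is.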